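`CC(=O)/[CH:8]=[N+:6](/C)[O-:3].CO[C:9]#[C:2]C`

Two bonds have to be made in this step, C8-C2 and O3-C9, and none is broken outright. The partners are `CC(=O)/[CH:8]=[N+:6](/C)[O-:3]`, in which C8 bears an acetyl group and N6 a methyl group beside the formally negative O3, and the alkyne `CO[C:9]#[C:2]C`, whose C9 carries a methoxy group and whose C2 carries a methyl group. In the product `CO[C:9]1=[C:2](C)[C@@H:8](C(C)=O)[N:6](C)[O:3]1` the atoms O3, N6, C8, C2 and C9 are joined in one ring. As drawn, C8-N6 drops to a single bond, and the triple bond C2-C9 is left as a double bond inside that ring. The formal charges on N6 and O3 are gone in the product.

At the saddle point the reacting atoms form a ring of five atoms, and the carbonyl of the acetyl group is s-trans to the reacting C8-N6 double bond. The saddle point and the minima on both sides of it were optimised at B3LYP-D3(BJ)/def2-SVP; the other levels considered are single points on those structures.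

What this case can show is limited and specific. How high is the barrier at the level of the geometries? What does each of the other two levels give for the same stationary points? By how much does each differ from the starting value? On conventions, the level is B3LYP-D3(BJ)/def2-SVP in the gas phase and the energies are given in electronic energy, unless something else is named; a barrier is counted from the complex of the two partners.

For the barriers, with the saddle point and the minima on both sides kept as optimised at B3LYP-D3(BJ)/def2-SVP, the barrier in electronic energy above the complex of the two partners in the gas phase comes to 15.9 kcal/mol at B3LYP-D3(BJ)/def2-SVP, 18.0 kcal/mol at ωB97X-D/def2-SVP and 20.3 kcal/mol at ωB97X-D/def2-TZVP.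

The reaction energies are taken in the same order of levels. The level of the geometries yields a -45.3 kcal/mol reaction energy in electronic energy between the minima at the two ends of the path at B3LYP-D3(BJ)/def2-SVP in the gas phase. Next stands a -52.8 kcal/mol reaction energy in electronic energy between the minima at the two ends of the path at ωB97X-D/def2-SVP//B3LYP-D3(BJ)/def2-SVP in the gas phase. The third entry is a -48.9 kcal/mol reaction energy in electronic energy between the minima at the two ends of the path at ωB97X-D/def2-TZVP//B3LYP-D3(BJ)/def2-SVP in the gas phase.

There remain the shifts of the barrier against the level at which the structures were found. In electronic energy in the gas phase, the change from B3LYP-D3(BJ)/def2-SVP to ωB97X-D/def2-SVP//B3LYP-D3(BJ)/def2-SVP raises the barrier, counted from the complex of the two partners, by 2.1 kcal/mol. In electronic energy in the gas phase, the change from B3LYP-D3(BJ)/def2-SVP to ωB97X-D/def2-TZVP//B3LYP-D3(BJ)/def2-SVP raises the barrier, counted from the complex of the two partners, by 4.4 kcal/mol.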